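In `CC[C:9]#[N+:6][CH2-:2].CCC[C:3]#[N:1]>>CCC[C:3]1=[N:1][CH2:2][N:6]=[C:9]1CC` two bonds have to be made, C9-C3 and C2-N1, and no bond is drawn as breaking. C3-N1 and C9-N6 each go from a triple bond to a double bond as drawn. The product `CCCC1=NCN=C1CC` holds a five-membered ring.

As drawn, from left to right, this step is a 1,3-dipolar cycloaddition of a nitrile ylide to a nitrile.

How high is the climb from the two molecules to the saddle point, and which number deserves the name of barrier? What does each kind of energy do to that number, and what does the choice of starting point do to it?

Barriers are counted from the separated molecules; unless something else is named they are given in electronic energy, in the gas phase, at ωB97M-V/def2-TZVP//B3LYP-D3(BJ)/def2-SVP. On that footing the calculation gives an 8.5 kcal/mol barrier in electronic energy above the separated molecules at ωB97M-V/def2-TZVP//B3LYP-D3(BJ)/def2-SVP in the gas phase.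

What becomes of this figure once the vibrations are counted? With zero-point energy included, the saddle point stands at a 9.6 kcal/mol barrier in electronic energy with zero-point energy above the separated molecules at ωB97M-V/def2-TZVP//B3LYP-D3(BJ)/def2-SVP in the gas phase.

The next kind of energy is enthalpy. The enthalpy of activation is the difference in enthalpy between the saddle point and the starting molecules, the heat taken up at constant pressure on reaching the saddle point. For this step the computed value is a 9.2 kcal/mol barrier in enthalpy above the separated molecules at ωB97M-V/def2-TZVP//B3LYP-D3(BJ)/def2-SVP in the gas phase.

Where does free energy place the same saddle point? The harmonic treatment yields a 21.4 kcal/mol barrier in free energy (harmonic, 1 atm) above the separated molecules at ωB97M-V/def2-TZVP//B3LYP-D3(BJ)/def2-SVP in the gas phase. Treating the low modes after Grimme yields a 22.3 kcal/mol barrier in free energy (low modes after Grimme, 1 atm) above the separated molecules at ωB97M-V/def2-TZVP//B3LYP-D3(BJ)/def2-SVP in the gas phase.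

What does the standard state do to these two values? The harmonic count becomes a 19.5 kcal/mol barrier in free energy (harmonic, 1 M) above the separated molecules at ωB97M-V/def2-TZVP//B3LYP-D3(BJ)/def2-SVP in the gas phase. The count with Grimme's low modes becomes a 20.4 kcal/mol barrier in free energy (low modes after Grimme, 1 M) above the separated molecules at ωB97M-V/def2-TZVP//B3LYP-D3(BJ)/def2-SVP in the gas phase.

The two partners also form a complex, and this gives a second starting point. From that complex the calculation finds a 14.4 kcal/mol barrier in electronic energy above the complex of the two partners at ωB97M-V/def2-TZVP//B3LYP-D3(BJ)/def2-SVP in the gas phase. The same complex as zero also carries a 17.7 kcal/mol barrier in free energy (harmonic, 1 atm) above the complex of the two partners at ωB97M-V/def2-TZVP//B3LYP-D3(BJ)/def2-SVP in the gas phase.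

How far apart do the two zeros lie at the level of the geometries?

Counted from the complex of the two partners the barrier in electronic energy at B3LYP-D3(BJ)/def2-SVP in the gas phase is 7.2 kcal/mol higher than counted from the separated molecules. Keep basis-set superposition in mind: with a double-zeta basis, partners that sit close use each other's basis functions, so the complex and the saddle point both come out a few kcal/mol too low relative to the separated molecules.

Where does the step lead, once both new bonds stand?

The step has a reaction energy of -58.5 kcal/mol in electronic energy between the minima at the two ends of the path at ωB97M-V/def2-TZVP//B3LYP-D3(BJ)/def2-SVP in the gas phase.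

The same path has a reaction energy of -54.4 kcal/mol in electronic energy between the minima at the two ends of the path at B3LYP-D3(BJ)/def2-SVP in the gas phase.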